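What sits on the reacting atoms? The drawing settles that much: `O=c1o[cH:8][cH:6][cH:3][cH:7]1.Cl[CH:2]=[CH2:1]>>O=C1O[C@H:8]2[CH:6]=[CH:3][C@@H:7]1[C@H:2](Cl)[CH2:1]2`. C8 carries the ring oxygen, C7 is bonded to the carbonyl carbon, C2 bears the chlorine, and C1 is a methylene end. C6 and C3 lie between C8 and C7 in the six-membered ring, which also holds the ester group. Two bonds form, C7-C2 and C8-C1, and C3-C6 rises to a double bond, while C1-C2, C3-C7 and C6-C8 drop to single bonds. The step drawn here, read from left to right, is a Diels-Alder reaction of a 2-pyrone with an alkene.

What could be said before any calculation? The forecaster reasoned that the ring draws some delocalization through its ester group and ring oxygen. It thought that tying up the four ring carbons would cost more than in an open-chain diene. The forecaster judged vinyl chloride a poor partner with little electronic push or pull to offer. The forecaster concluded that these two costs would push the barrier up. The forecaster expected a clearly downhill step overall. It reasoned that new single bonds in exchange for double bonds would release energy. It thought that the cost of the bicyclic product and the lost ring delocalization would temper the gain.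

Before any height can be named, the terms of the count have to be known. What follows is electronic energy at ωB97M-V/def2-TZVP on geometries from B3LYP-D3(BJ)/def2-SVP in the gas phase, with each barrier counted from the separated molecules, wherever nothing else is named.

How high, then, does the saddle point stand over the two separate molecules? The calculation arrives at a barrier of 21.4 kcal/mol at ωB97M-V/def2-TZVP//B3LYP-D3(BJ)/def2-SVP in the gas phase, in electronic energy, above the separated molecules. On the height of this climb, the blind forecast of 27.0 kcal/mol for the barrier in electronic energy above the separated molecules at ωB97M-V/def2-TZVP//B3LYP-D3(BJ)/def2-SVP in the gas phase lies 5.6 kcal/mol over the calculated value.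

A barrier means little until its zero is named, so what of the complex that the two partners form? That starting point yields a barrier of 26.1 kcal/mol at ωB97M-V/def2-TZVP//B3LYP-D3(BJ)/def2-SVP in the gas phase, in electronic energy, above the complex of the two partners. How far apart do the two starting points lie on the geometries' own level? Counted from the complex of the two partners the barrier in electronic energy at B3LYP-D3(BJ)/def2-SVP in the gas phase is 6.2 kcal/mol higher than counted from the separated molecules. One caution: in a basis of this size each partner borrows the other's basis functions once the two are close, which lowers the complex and the transition state by a few kcal/mol against the separated molecules (basis-set superposition).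

What does the same saddle point give at other levels, on unchanged geometries? The barrier in electronic energy above the separated molecules in the gas phase, always with the saddle point and the minima on both sides as optimised at B3LYP-D3(BJ)/def2-SVP, comes to 17.2 kcal/mol at B3LYP-D3(BJ)/def2-SVP, 26.3 kcal/mol at B3LYP/6-31G(d), 14.2 kcal/mol at PBE0-D3(BJ)/def2-SVP, 22.1 kcal/mol at ωB97X-D/6-311+G(d,p) and 21.4 kcal/mol at ωB97M-V/def2-TZVP. Each of three comparisons can be taken singly. In the first pairing, from B3LYP-D3(BJ)/def2-SVP to B3LYP/6-31G(d)//B3LYP-D3(BJ)/def2-SVP the barrier, counted from the separated molecules, rises by 9.1 kcal/mol; both barriers are in electronic energy in the gas phase. In the second pairing, from B3LYP-D3(BJ)/def2-SVP to PBE0-D3(BJ)/def2-SVP//B3LYP-D3(BJ)/def2-SVP the barrier, counted from the separated molecules, falls by 3.0 kcal/mol; both barriers are in electronic energy in the gas phase. And in the third, from B3LYP-D3(BJ)/def2-SVP to ωB97X-D/6-311+G(d,p)//B3LYP-D3(BJ)/def2-SVP the barrier, counted from the separated molecules, rises by 4.9 kcal/mol; both barriers are in electronic energy in the gas phase.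

Where does the step lead, once both new bonds stand? This step has a -26.6 kcal/mol reaction energy at ωB97M-V/def2-TZVP//B3LYP-D3(BJ)/def2-SVP in the gas phase, in electronic energy, between the minima at the two ends of the path. The geometries' own method gives a -20.7 kcal/mol reaction energy at B3LYP-D3(BJ)/def2-SVP in the gas phase, in electronic energy, between the minima at the two ends of the path. The separate molecules give a -31.3 kcal/mol reaction energy at ωB97M-V/def2-TZVP//B3LYP-D3(BJ)/def2-SVP in the gas phase, in electronic energy, between the separate, relaxed molecules of the two sides. On the energy of the whole step, the blind forecast of -16.0 kcal/mol for the reaction energy in electronic energy between the separate, relaxed molecules of the two sides at ωB97M-V/def2-TZVP//B3LYP-D3(BJ)/def2-SVP in the gas phase lies 15.3 kcal/mol over the calculated value.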